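`C[C:8]1=[N+:9]([O-:7])CCC1.C[C:1](C=O)=[CH2:5]`

How do these two molecules become one product, and what does the calculation show along the way?

Let us begin with the ring of five atoms in which the bonds change: C8, N9, O7, C5 and C1. Here is the reaction as drawn: `C[C:8]1=[N+:9]([O-:7])CCC1.C[C:1](C=O)=[CH2:5]>>C[C@:8]12CCC[N:9]1[O:7][CH2:5][C@@:1]2(C)C=O`. The step drawn here, read from left to right, is a 1,3-dipolar cycloaddition of a nitrone to an alkene.

Now read the left side atom by atom. In the nitrone, C8 carries a methyl group and stands in a five-membered ring with N9. A double bond joins C8 to N9, N9 carries the formal positive charge, and O7, bonded to N9, carries the formal negative charge. In the other molecule, C1 carries a methyl group and a formyl group, and a double bond joins C1 to the methylene end, C5.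

Then compare the right side. Two bonds form: C8-C1 and O7-C5. C8-N9 drops to a single bond, and C1-C5 drops to a single bond as well. The formal charges on N9 and O7 are gone. The atoms C8, N9, O7, C5 and C1 now make a closed ring, and this new ring shares C8-N9 with the ring that the nitrone brought along. The transition state followed here is endo, with the formyl group as the reference group, and s-trans.

What stays open we take point by point along the path. For the numbers to come, what follows is electronic energy at B3LYP-D3(BJ)/def2-SVP in the gas phase, with each barrier counted from the complex of the two partners, wherever nothing else is named. Throughout, bond orders are Wiberg bond orders in the IAO basis.

Look at the pairs C8, C1 and O7, C5. 3% of the way along the stretch of the path in which the bonds change, the electronic energy at B3LYP-D3(BJ)/def2-SVP in the gas phase lies 2.8 kcal/mol above the complex of the two partners; C8-C1 measures 3.02 Å (bond order 0.03), O7-C5 measures 2.46 Å (0.10).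

Where does the transition state lie? The transition state lies at 55% of the stretch of the path in which the bonds change.

How high does it stand? The climb comes out as a barrier of 16.1 kcal/mol above the complex of the two partners, in electronic energy at B3LYP-D3(BJ)/def2-SVP in the gas phase. Beside that stands a barrier of 17.8 kcal/mol above the complex of the two partners, in electronic energy at ωB97M-V/def2-TZVP//B3LYP-D3(BJ)/def2-SVP in the gas phase.

Do the two new bonds change together or one after the other? Along the path C8-C1 lags behind O7-C5.

Where along the stretch does each new bond reach the middle of its change? O7-C5 is half changed at 48% of the stretch of the path in which the bonds change, and C8-C1 is half changed at 71% of that stretch.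

As for the form of the profile, the path has a single stage.

How far have the two forming bonds come at the transition state? At the transition state the two forming bonds stand, on average, at 46% of their change in bond order; under 40% counts as early and over 60% as late, so it is central; the per cent of the stretch measures something else, the place on the way.

What do C8-C1 and O7-C5 measure at the transition state? 55% of the way along the stretch of the path in which the bonds change, the electronic energy at B3LYP-D3(BJ)/def2-SVP in the gas phase lies 16.1 kcal/mol above the complex of the two partners; C8-C1 measures 2.47 Å (bond order 0.26), O7-C5 measures 1.72 Å (0.61).

From the point at 55% of that stretch the energy has 19.6 kcal/mol yet to fall to the minimum at the product end of the path. The calculation gives a reaction energy that comes to -3.5 kcal/mol between the minima at the two ends of the path, in electronic energy at B3LYP-D3(BJ)/def2-SVP in the gas phase.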